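Let us put both reactions on the board, side by side: `C/[CH:9]=[CH:3]/[CH:5]=[CH2:2].O=C1C=C(Br)C(=O)[CH:6]=[CH:7]1>>C[C@H:9]1[CH:3]=[CH:5][CH2:2][C@@H:7]2C(=O)C=C(Br)C(=O)[C@H:6]12` and, beside it, `Br/[CH:9]=[CH:3]/[CH:5]=[CH2:2].O=C1C=C(Br)C(=O)[CH:6]=[CH:7]1>>O=C1C=C(Br)C(=O)[C@H:6]2[C@H:9](Br)[CH:3]=[CH:5][CH2:2][C@@H:7]12`. The quinone is the same in each, `O=C1[CH:7]=[CH:6]C(=O)C(Br)=C1`, and the dienes are `[CH2:2]=[CH:5]/[CH:3]=[CH:9]/C` and `[CH2:2]=[CH:5]/[CH:3]=[CH:9]/Br`. Its own bromine sits on the other ring double bond, on neither C6 nor C7. Each of C6 and C7 is bonded to a carbonyl carbon. Two bonds form, C2-C7 and C9-C6. C5-C3 rises to a double bond. C2-C5, C3-C9 and C7-C6 each drop to a single bond. Now the one change. C9 carries a methyl group in one member and a bromine in the other, and C9 is itself an atom that gains a bond. Everything else on the board stays as drawn.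

What would we look for from the structures alone? The forecaster reasoned that the quinone would be a strongly electron-poor partner. It reasoned that the barrier would be set mainly by how electron-rich the diene would be. The forecaster argued that the methyl group should raise the filled frontier orbital of the diene. It reasoned that the inductive pull of bromine should lower that orbital and give a poorer nucleophile. The forecaster concluded that the methyl member would have the lower barrier and that the bromo member would sit above it by a margin it put a figure on.

Unless something else is named, an energy here is an electronic energy at ωB97M-V/def2-TZVP on geometries from B3LYP-D3(BJ)/def2-SVP in the gas phase, and a barrier is counted from the separated molecules. On the order of the two barriers, the blind forecast that the methyl member would have the lower barrier holds: the barrier in electronic energy above the separated molecules at ωB97M-V/def2-TZVP//B3LYP-D3(BJ)/def2-SVP in the gas phase for the bromo member, 17.0 kcal/mol, is higher than that for the methyl member, 13.8 kcal/mol. In the calculation, the barrier in electronic energy above the separated molecules at ωB97M-V/def2-TZVP//B3LYP-D3(BJ)/def2-SVP in the gas phase of the bromo member lies 3.2 kcal/mol above that of the methyl member. As for the size of that gap, the blind forecast of 2.5 kcal/mol for the gap by which the methyl member would lie below the other, both barriers taken in electronic energy above the separated molecules at ωB97M-V/def2-TZVP//B3LYP-D3(BJ)/def2-SVP in the gas phase, came out 0.7 kcal/mol too small, which counts as a hit.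

Now we turn to the two transition states. The reacting atoms form a ring of six atoms in each member, in an exo arrangement. The group stands on C9. The next bond to ask about is C9-C6, and then C2-C7. Bond orders are Wiberg bond orders in the IAO basis and charges are IAO charges, at B3LYP-D3(BJ)/def2-SVP. How far has each bond come, and what sits on the other reacting atoms? The two members are about the same in the share of its change in bond order that C2-C7 has made, the share of its change in bond order that C9-C6 has made, the charge on C2, the charge on C7 and the charge on C6, all at the transition state. For the place on the path, the transition state is early in both members. What about the carbon that carries the group? On that atom, the charge on C9 at the transition state of the methyl member, -0.05 e, is more positive than that at the transition state of the bromo member, -0.18 e.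

Where does the step end? At the product side, the reaction energy in electronic energy between the separate, relaxed molecules of the two sides at ωB97M-V/def2-TZVP//B3LYP-D3(BJ)/def2-SVP in the gas phase for the bromo member, -46.4 kcal/mol, is lower than that for the methyl member, -44.0 kcal/mol. One more look at the barriers, with the functional of the geometries: the barrier in electronic energy above the separated molecules at B3LYP-D3(BJ)/def2-SVP in the gas phase for the methyl member, 6.3 kcal/mol, is lower than that for the bromo member, 9.6 kcal/mol.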